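In `C[C:9](=[CH2:2])[N-:7][N+:3]#[C:4]c1cccc(F)c1>>C[C:9]1=[N:7][N:3]=[C:4](c2cccc(F)c2)[CH2:2]1`, the bond to be made is C4-C2, and the bonds to be broken are single components of multiple bonds, at C9-C2 and C4-N3. As drawn, from left to right, this step is a 1,5-electrocyclisation of an N-vinyl nitrile imine. The reactant is an open chain with two formal charges, an anionic N7 and a cationic N3 directly bonded to it. At one end of the chain stands the methylene carbon C2, which carries two hydrogens and is doubly bonded to C9. C9 bears a methyl group and is singly bonded to N7. At the other end, N3 is triply bonded to C4, and C4 bears a phenyl ring with a fluorine in the meta position. The product is a neutral five-membered ring of three carbons and two adjacent nitrogens, with no formal charge on any atom. C4-C2 closes this ring and makes C2 a ring methylene between C4 and C9. N7-C9 rises to a double bond, C9-C2 drops to a single bond, and C4-N3 is a double bond in the product. The comparison is of electronic energies in the gas phase; reaction energies are differences between the reactant and the product, each at its lowest located minimum; only the level of the energy changes: the geometries are those of B3LYP-D3(BJ)/def2-SVP. This step's reaction energy reads -38.7 kcal/mol at B3LYP/def2-SVP and -40.7 kcal/mol at B3LYP-D3(BJ)/def2-SVP; that is a shift of -2.0 kcal/mol. For this class (133 counted steps), the same change of level shifts the reaction energy by -1.5 kcal/mol in the median, by -2.1 kcal/mol to -0.7 kcal/mol in eight of ten; this step is among those counted and lies inside that span. For a further step in this class, the reaction energy at B3LYP-D3(BJ)/def2-SVP is estimated as the one at B3LYP/def2-SVP less 1.5 kcal/mol, allowing 0.8 kcal/mol, as far as that span reaches from the median; that margin is on the change of level alone. This step by the rule: -38.7 kcal/mol less 1.5 kcal/mol comes to -40.2 kcal/mol; at B3LYP-D3(BJ)/def2-SVP the calculation gives -40.7 kcal/mol; the difference, 0.5 kcal/mol, is inside the margin. On the same geometries the more reliable ωB97M-V/def2-TZVP gives this step a reaction energy of -52.2 kcal/mol.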